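Here is the reaction as drawn: `CCN(c1ccc(-c2ccccc2C(=O)O)[c:9]c1N(C[CH:2]=[CH2:8])C(=O)Nc1ccc(C)cc1)C1CCCC1>>CCN(c1ccc(-c2ccccc2C(=O)O)[c:9]2c1N(C(=O)Nc1ccc(C)cc1)C[CH:2][CH2:8]2)C1CCCC1`. What sits around the reacting atoms? C9 is the ring carbon that carries the radical. One of its ring neighbours bears a phenyl ring with a carboxylic acid group, and the other bears the urea nitrogen. That nitrogen also carries the allyl group, with C2 as its inner alkene carbon and C8 as its terminal carbon. The ethyl cyclopentyl amino group stands on the ring carbon next to the one bearing the urea nitrogen. Which bonds change? C8-C9 forms, and C8-C2 becomes a single bond. In the product the radical sits on C2. The step is an attack of an aryl radical on an allyl group that makes a six-membered ring.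

What would you expect from the structures alone? An aryl radical should be highly reactive, so its addition to an alkene should have a small intrinsic barrier. The forecaster reasoned that the transition state should be early, with a long forming bond. The allyl group would have to twist to bring C8 to the radical orbital. The forecaster expected frozen allyl rotors at the transition state to add to the free energy.

So what does the transition state look like? The computation finds C8-C9 measuring 2.35 Å at the saddle, and right beside it a C8-C2 distance of 1.34 Å at the saddle point. The forecast of 2.35 Å for C8-C9 was right to the printed digit. Set these beside C8-C2 measuring 1.32 Å in the path's first minimum and a C8-C2 distance of 1.49 Å at the path's end, along with C8-C9 of length 1.51 Å in the path's last minimum.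

How high is the barrier? For that number, numbers mean gas-phase free energy (low modes treated after Grimme, at 298 K and 1 atm), counted from the starting minimum. The neural network potential OrbMol v2 gave the energies and structures. The step faces a 4.3 kcal/mol barrier. The blind guess of 8.0 kcal/mol for the barrier was 3.7 kcal/mol too high. And where does the step end? It closes with a reaction energy that comes to -37.8 kcal/mol between the minima at either end. The path began from a single initial conformer. The potential approximates ωB97M-V in def2-TZVPD.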